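The bonds to be made in `[CH:4]#[N+:3][CH2-:1].Fc1cc(F)cc(C[C:9]#[CH:6])c1>>Fc1cc(F)cc(C[C:9]2=[CH:6][CH2:1][N:3]=[CH:4]2)c1` are C4-C9 and C1-C6. The step drawn here, read from left to right, is a 1,3-dipolar cycloaddition of a nitrile ylide to an alkyne. The ylide `[CH:4]#[N+:3][CH2-:1]` is a chain of three heavy atoms: C4 is triply bonded to N3, which bears the formal positive charge, and N3 is singly bonded to C1, which bears the formal negative charge. The alkyne `[CH:6]#[C:9]Cc1cc(F)cc(F)c1` has its triple bond between C6 and C9 at the end of a side chain, where a methylene linker joins C9 to a benzene ring with a fluorine atom at each meta position. At the reacting atoms, C4-C9 joins a carbon bearing one hydrogen to the alkyne carbon bearing the linker, while C1-C6 joins a methylene carbon to the alkyne carbon bearing one hydrogen. The product `Fc1cc(F)cc(C[C:9]2=[CH:6][CH2:1][N:3]=[CH:4]2)c1` is a neutral molecule in which these two new bonds close a five-membered ring of C4, N3, C1, C6 and C9. No bond is broken outright as drawn. C9-C6 drops to a double bond, and the carbon-nitrogen triple bond of the ylide appears as a carbon-nitrogen double bond in the ring.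

One set of geometries, optimised at B3LYP-D3(BJ)/def2-SVP, serves both levels; electronic energies in the gas phase are used throughout; reaction energies are differences between the separate, relaxed molecules of the two sides. At B3LYP/def2-SVP this step's reaction energy is -87.0 kcal/mol; at B3LYP-D3(BJ)/def2-SVP it is -92.8 kcal/mol: a shift of -5.8 kcal/mol. Within the class, over 296 counted steps, the shift has a median of -7.3 kcal/mol, eight of ten from -9.4 kcal/mol to -5.8 kcal/mol; this step, one of those counted, lies at the upper end of that span. Given a further step of the class, the reaction energy at B3LYP-D3(BJ)/def2-SVP is estimated as the one at B3LYP/def2-SVP less 7.3 kcal/mol, usually to within 2.1 kcal/mol (how far that span reaches from its median); it is the shift's spread that the margin measures: how near either level comes to the true value is another matter. For this step the rule yields -87.0 kcal/mol less 7.3 kcal/mol, that is -94.3 kcal/mol; the value computed at B3LYP-D3(BJ)/def2-SVP is -92.8 kcal/mol; the difference, 1.5 kcal/mol, is inside the margin.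

How often such an estimate holds was counted on some computed cases of the class; for further cases it may hold less often.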